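Which groups sit on the reacting atoms? The structures as drawn set them out: `C[SiH:4](C)[O:2]/[CH:7]=[CH:1]\[C:3](c1cccc(C#N)c1)=[O:9]>>C[SiH:4](C)[O:9]/[C:3](c1cccc(C#N)c1)=[CH:1]\[CH:7]=[O:2]`. As drawn, from left to right, this step is a 1,5-shift of a silyl group between the two oxygens of a silyl enol ether of a 1,3-dicarbonyl compound.

What does the reactant carry at each of these atoms? In `C[SiH:4](C)[O:2]/[CH:7]=[CH:1]\[C:3](=[O:9])c1cccc(C#N)c1`, Si4 bears two methyl groups and one hydrogen, and its fourth bond runs to O2. O2 links the silicon to C7. C7 bears one hydrogen and is joined by a double bond to C1. C1 bears one hydrogen and is joined by a single bond to C3. C3 is a carbonyl carbon: it holds O9 by a double bond and bears a benzene ring. That ring carries a cyano group at the position meta to C3.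

Which atoms lie between the two oxygens? Three carbons do: C7, C1 and C3, in that sequence. O2 has two neighbours, Si4 and C7, while O9 has one, C3.

Which bonds change at silicon? O9-Si4 forms and O2-Si4 breaks. These are the only two bonds on the list that appear or vanish as drawn. The two methyl groups and the hydrogen stay on Si4 throughout.

Which bonds change along the carbon chain? C3-C1 rises to a double bond and C7-O2 rises to a double bond. O9-C3 drops to a single bond and C1-C7 drops to a single bond. The benzene ring and its cyano group keep all their bonds, as do the hydrogens on C7 and C1.

What is new in the product? In `C[SiH:4](C)[O:9]/[C:3](=[CH:1]\[CH:7]=[O:2])c1cccc(C#N)c1`, the dimethylsilyl group stands on O9, and C3 bears that oxygen and the benzene ring. C7 is now an aldehyde carbon, holding O2 by a double bond.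

Counted from the reactant at its lowest located minimum; in this class one molecule passes through the saddle point; all at B3LYP-D3(BJ)/def2-SVP, geometries and harmonic frequencies too, as an ideal gas at 298.15 K and 1 atm. The Gibbs free energy of activation is the electronic barrier plus the changes in zero-point energy and thermal enthalpy, plus the entropy term, which is minus the temperature times the change in entropy. A correction of +2.2 kcal/mol leads from 8.0 kcal/mol in electronic energy to 10.2 kcal/mol in free energy. The entropy term alone comes to +3.0 kcal/mol: a single molecule keeps its translation and nearly all its rotation on the way to the saddle point. 106 reactions counted for the class: a median correction of +1.2 kcal/mol, four in five between +0.4 kcal/mol and +2.2 kcal/mol; here it lies at the upper end of that range. A margin of 1.0 kcal/mol around the electronic barrier plus 1.2 kcal/mol took in at least four in five of these reactions: keep it for a further reaction. Here: 8.0 kcal/mol plus 1.2 kcal/mol makes 9.2 kcal/mol, against 10.2 kcal/mol computed: 1.0 kcal/mol apart, inside the margin.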